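Question: for the step `[BH3-:7][NH3+:8].FC(F)(F)Oc1cccc([CH:3]=[O:1])c1>>[BH2:7][NH2:8].FC(F)(F)Oc1cccc([CH2:3][OH:1])c1`, what barrier and what reaction energy does each of six levels give, and how far does each barrier lie from that of the level that produced the geometries?

Answer: two bonds form, H8-O1 and H7-C3, and two break, H8-N8 and B7-H7. H7 passes from B7 to C3, H8 passes from N8 to O1, and C3-O1 drops to a single bond. The six-membered carbon ring with its trifluoromethoxy group is drawn alike on both sides. The step drawn here, read from left to right, is a transfer of two hydrogens from an amine borane to a carbonyl group.

How high is the saddle point of this transfer, and how much does that number differ from level to level? The saddle point and the minima on both sides were optimised at B3LYP-D3(BJ)/def2-SVP, and every other level here is a single point on those structures. The level is B3LYP-D3(BJ)/def2-SVP in the gas phase and the energies are given in electronic energy, unless something else is named; a barrier is counted from the complex of the two partners.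

The starting point of the comparison is a barrier of 11.6 kcal/mol in electronic energy above the complex of the two partners at B3LYP-D3(BJ)/def2-SVP in the gas phase. The step as a whole comes with a -16.3 kcal/mol reaction energy in electronic energy between the minima at the two ends of the path at B3LYP-D3(BJ)/def2-SVP in the gas phase.

The basis set changes next, and the functional stays. This second level gives a barrier of 12.3 kcal/mol in electronic energy above the complex of the two partners at B3LYP-D3(BJ)/def2-TZVP//B3LYP-D3(BJ)/def2-SVP in the gas phase. For the whole step it has a -16.8 kcal/mol reaction energy in electronic energy between the minima at the two ends of the path at B3LYP-D3(BJ)/def2-TZVP//B3LYP-D3(BJ)/def2-SVP in the gas phase. In electronic energy in the gas phase, the change from B3LYP-D3(BJ)/def2-SVP to B3LYP-D3(BJ)/def2-TZVP//B3LYP-D3(BJ)/def2-SVP moves the barrier, counted from the complex of the two partners, by 0.7 kcal/mol, which counts as about the same.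

Another functional now comes in with that same basis set. Here the step shows a barrier of 8.0 kcal/mol in electronic energy above the complex of the two partners at PBE0-D3(BJ)/def2-TZVP//B3LYP-D3(BJ)/def2-SVP in the gas phase. Its two ends are separated by a -17.9 kcal/mol reaction energy in electronic energy between the minima at the two ends of the path at PBE0-D3(BJ)/def2-TZVP//B3LYP-D3(BJ)/def2-SVP in the gas phase. In electronic energy in the gas phase, the change from B3LYP-D3(BJ)/def2-SVP to PBE0-D3(BJ)/def2-TZVP//B3LYP-D3(BJ)/def2-SVP lowers the barrier, counted from the complex of the two partners, by 3.6 kcal/mol.

Then comes a third functional with the same basis set. The calculation now yields a barrier of 13.9 kcal/mol in electronic energy above the complex of the two partners at ωB97M-V/def2-TZVP//B3LYP-D3(BJ)/def2-SVP in the gas phase. The whole step carries a -19.0 kcal/mol reaction energy in electronic energy between the minima at the two ends of the path at ωB97M-V/def2-TZVP//B3LYP-D3(BJ)/def2-SVP in the gas phase. In electronic energy in the gas phase, the change from B3LYP-D3(BJ)/def2-SVP to ωB97M-V/def2-TZVP//B3LYP-D3(BJ)/def2-SVP raises the barrier, counted from the complex of the two partners, by 2.3 kcal/mol.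

Two levels remain, and these share one functional and differ in basis set. The one with the basis set of the geometry's own level has a barrier of 12.2 kcal/mol in electronic energy above the complex of the two partners at ωB97X-D/def2-SVP//B3LYP-D3(BJ)/def2-SVP in the gas phase. Its value for the whole step is a -19.0 kcal/mol reaction energy in electronic energy between the minima at the two ends of the path at ωB97X-D/def2-SVP//B3LYP-D3(BJ)/def2-SVP in the gas phase. In electronic energy in the gas phase, the change from B3LYP-D3(BJ)/def2-SVP to ωB97X-D/def2-SVP//B3LYP-D3(BJ)/def2-SVP moves the barrier, counted from the complex of the two partners, by 0.6 kcal/mol, which counts as about the same.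

The other one has a barrier of 13.1 kcal/mol in electronic energy above the complex of the two partners at ωB97X-D/6-311+G(d,p)//B3LYP-D3(BJ)/def2-SVP in the gas phase. With it goes a -19.7 kcal/mol reaction energy in electronic energy between the minima at the two ends of the path at ωB97X-D/6-311+G(d,p)//B3LYP-D3(BJ)/def2-SVP in the gas phase. In electronic energy in the gas phase, the change from B3LYP-D3(BJ)/def2-SVP to ωB97X-D/6-311+G(d,p)//B3LYP-D3(BJ)/def2-SVP raises the barrier, counted from the complex of the two partners, by 1.5 kcal/mol.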